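Take the step as drawn, `C/C(c1ccncc1)=[C:8]1\[CH2:5][C:2](=O)[O:1]1>>CC(c1ccncc1)=[C:8]=[O:1].O=[C:2]=[CH2:5]`, and look at what sits on the reacting atoms.

The step drawn here, read from left to right, is a [2+2] cycloreversion of a 4-alkylidene beta-lactone to two ketenes.

What stands on the left? The one reactant, `C/C(c1ccncc1)=[C:8]1\[CH2:5][C:2](=O)[O:1]1`, holds a four-membered ring of three carbons and one oxygen. C2 is the carbonyl carbon of the lactone, C5 is a methylene group, and O1 is the ring oxygen. C8 carries the alkylidene group: an exocyclic double bond to a carbon bearing a methyl group and a pyridine ring, attached through the ring carbon opposite the nitrogen.

What stands on the right? Two molecules. The substituted ketene `CC(c1ccncc1)=[C:8]=[O:1]` contains C8 and O1, with the methyl group and the pyridine ring on the carbon next to C8. The parent ketene `O=[C:2]=[CH2:5]` contains C2 and C5, and C5 is its methylene end.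

Which bonds are gone? C5-C8 breaks and C2-O1 breaks, at opposite edges of the ring. Which bonds are new? No atom finds a new bonding partner, as each double bond on the right joins two atoms already bonded in the ring. C5-C2 rises to a double bond, and O1-C8 rises to a double bond. O1 ends as the carbonyl oxygen of the substituted ketene.

For both reaction energies the reactant side's energy is taken off the product side's: a difference between the separate, relaxed molecules of the two sides; in this class one molecule becomes two; energies, geometries and harmonic frequencies alike come from B3LYP-D3(BJ)/def2-SVP, gas phase; free energies are for ideal gases at 298.15 K, each species at 1 atm.

The electronic reaction energy of this step, 28.4 kcal/mol, becomes 11.0 kcal/mol in free energy: the correction amounts to -17.4 kcal/mol.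

By itself the entropy term is -13.8 kcal/mol: each of the two products has translation and rotation of its own, where the one reactant had a single share; the rest of the correction, -3.6 kcal/mol, is zero-point energy and thermal enthalpy.

For the 8,144 computed steps of whatever class in which one molecule becomes two, the largest with 24 non-hydrogen atoms, -15.1 kcal/mol is the median correction, and from -17.1 kcal/mol to -13.3 kcal/mol lie four in five; where no class is known, take 15.1 kcal/mol off the electronic reaction energy and keep a margin of 2.0 kcal/mol. The margin is too narrow for some kinds of splitting, though, which take off about 18 kcal/mol.

In this class by itself 54 steps are counted: a median correction of -17.2 kcal/mol, with four in five from -17.7 kcal/mol to -16.9 kcal/mol; the step told here stands inside that range.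

The finer rule puts the reaction energy in free energy of a further step of the class at its electronic reaction energy less 17.2 kcal/mol, margin 0.5 kcal/mol (how far that range reaches from its median); neither margin says how accurate a reaction energy is at this level: each measures the spread of the correction.

On this step the coarser rule gives 13.3 kcal/mol against 11.0 kcal/mol computed: 2.3 kcal/mol apart, outside the coarser rule's margin of 2.0 kcal/mol.

The class's rule yields 28.4 kcal/mol less 17.2 kcal/mol, that is 11.2 kcal/mol, and leaves 0.2 kcal/mol to the computed 11.0 kcal/mol: inside the class's margin of 0.5 kcal/mol; the nearer estimate is the class's.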